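Here is the reaction, `[H]/N=[C:4](/C/[CH:6]=[N:7]/C)[O:9]C>>[H]/N=[C:4]1/C[CH:6]([O:9]C)[N:7]1C`: which bonds have to be made and broken?

What changes in this step is this: a carbon-nitrogen bond forms, a carbon-oxygen bond forms, a carbon-oxygen bond breaks and a carbon-nitrogen double bond becomes a single bond; the class of this step holds steps that start from one molecule, taken from a public data set and computed anew, that share one pattern of such changes with it. Membership goes by the changing bonds and by which of them share an atom, not by what else the molecule bears; the largest member has 9 non-hydrogen atoms.

C4-N7 and C6-O9 are the two bonds to be made, C4-O9 is the one to be broken, and C6-N7 drops to a single bond. The reactant is one open-chain molecule. C4 bears three groups: a nitrogen joined to it by a double bond and carrying one hydrogen, a methoxy group attached through O9, and a methylene carbon. That methylene carbon links C4 to C6. C6 bears one hydrogen and a double bond to N7, and N7 carries a methyl group. At the saddle point, the reacting atoms C4, O9, C6 and N7 form a ring of four atoms. The product, `[H]/N=[C:4]1/C[CH:6]([O:9]C)[N:7]1C`, holds a new ring of four atoms: C4, the methylene carbon, C6 and N7. C6 now bears the methoxy group through O9, along with its hydrogen. N7 is now bonded to C4, C6 and its methyl carbon. C4 bears N7 in the place of O9.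

In this class one molecule passes through the saddle point; level, geometries and harmonic frequencies: B3LYP-D3(BJ)/def2-SVP, gas phase; both barriers count from the minimum at the reactant end of the path. Zero-point energy is what a molecule's vibrations keep at absolute zero; a barrier takes in its change from starting point to saddle point. This step's barrier goes from 81.4 kcal/mol in electronic energy to 78.0 kcal/mol with zero-point energy: by -3.4 kcal/mol. Counted over 64 of the class's steps, the correction has a median of -2.2 kcal/mol; the middle four fifths reach from -3.2 kcal/mol to -1.3 kcal/mol; the step told here lies under that range. A margin of 1.0 kcal/mol around the electronic barrier less 2.2 kcal/mol took in at least four in five of these steps: keep it for a further step. What the median correction gives here, 79.2 kcal/mol, misses the computed 78.0 kcal/mol by 1.2 kcal/mol: outside the margin.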